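Groups first, in the step as drawn: `C/[CH:1]=[CH:2]/[CH:6]=[CH2:9].C1COC([CH:4]=[O:7])O1>>C[C@H:1]1[CH:2]=[CH:6][CH2:9][C@H:4](C2OCCO2)[O:7]1`. C1 carries a methyl group. C9 is a bare methylene end of the same chain. C2 and C6 stand between them and carry only hydrogen. C4 is the aldehyde carbon and carries the dioxolane ring. O7 is its carbonyl oxygen.

Now the bonds. Two bonds must form: C9-C4 and C1-O7. C4-O7 drops to a single bond. C9-C6 drops to a single bond, and so does C2-C1. C6-C2 rises to a double bond. The new ring has six atoms: C1, C2, C6, C9, C4 and O7. I can name the step now.

As drawn, from left to right, this step is a hetero-Diels-Alder reaction of a diene with a heterodienophile.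

How hard should this be? The forecaster reasoned that the dioxolane ring would withdraw only mildly through induction. It concluded that the carbonyl would be a weak dienophile. The barrier should then sit above that of a carbon-carbon Diels-Alder reaction with an electron-poor alkene. The forecaster also reasoned that three pi bonds would be traded for two sigma bonds and a new carbon-carbon pi bond. It expected a release of energy that would stay below that of an all-carbon case, because the strong carbonyl pi bond would be given up.

I fix the convention before I touch any energy. The setting, unless another is named: electronic energy, ωB97M-V/def2-TZVP//B3LYP-D3(BJ)/def2-SVP, the gas phase, with a barrier measured from the separated molecules.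

The calculation finds a barrier of 16.6 kcal/mol above the separated molecules, in electronic energy at ωB97M-V/def2-TZVP//B3LYP-D3(BJ)/def2-SVP in the gas phase. The blind forecast of 28.0 kcal/mol for the barrier in electronic energy above the separated molecules at ωB97M-V/def2-TZVP//B3LYP-D3(BJ)/def2-SVP in the gas phase came out 11.4 kcal/mol too high.

I stay with this saddle point and change the kind of energy, one term at a time. Zero-point energy is the vibrational energy that a molecule keeps even at absolute zero. With that term included, I have a barrier of 18.9 kcal/mol above the separated molecules, in electronic energy with zero-point energy at ωB97M-V/def2-TZVP//B3LYP-D3(BJ)/def2-SVP in the gas phase. Enthalpy comes next, with a barrier of 17.8 kcal/mol above the separated molecules, in enthalpy at ωB97M-V/def2-TZVP//B3LYP-D3(BJ)/def2-SVP in the gas phase. Then I reach a barrier of 32.4 kcal/mol above the separated molecules, in free energy (harmonic, 1 atm) at ωB97M-V/def2-TZVP//B3LYP-D3(BJ)/def2-SVP in the gas phase. Treating the low modes differently, I get a barrier of 32.9 kcal/mol above the separated molecules, in free energy (low modes after Grimme, 1 atm) at ωB97M-V/def2-TZVP//B3LYP-D3(BJ)/def2-SVP in the gas phase. The standard state is the next choice, and it gives a barrier of 30.5 kcal/mol above the separated molecules, in free energy (harmonic, 1 M) at ωB97M-V/def2-TZVP//B3LYP-D3(BJ)/def2-SVP in the gas phase. With both choices made, I arrive at a barrier of 31.0 kcal/mol above the separated molecules, in free energy (low modes after Grimme, 1 M) at ωB97M-V/def2-TZVP//B3LYP-D3(BJ)/def2-SVP in the gas phase.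

Now I keep the geometries and change the method. On the geometries optimised at B3LYP-D3(BJ)/def2-SVP, the saddle point's and those of the minima on both sides, the barrier in electronic energy above the separated molecules in the gas phase comes to 10.6 kcal/mol at B3LYP-D3(BJ)/def2-SVP, 15.4 kcal/mol at B3LYP-D3(BJ)/def2-TZVP, 16.6 kcal/mol at ωB97X-D/6-311+G(d,p), 14.1 kcal/mol at ωB97X-D/def2-SVP and 16.6 kcal/mol at ωB97M-V/def2-TZVP. I check each step away from the geometry's own level. On the basis set alone, in electronic energy in the gas phase, the change from B3LYP-D3(BJ)/def2-SVP to B3LYP-D3(BJ)/def2-TZVP//B3LYP-D3(BJ)/def2-SVP raises the barrier, counted from the separated molecules, by 4.8 kcal/mol. For a second functional, in electronic energy in the gas phase, the change from B3LYP-D3(BJ)/def2-SVP to ωB97X-D/def2-SVP//B3LYP-D3(BJ)/def2-SVP raises the barrier, counted from the separated molecules, by 3.5 kcal/mol. With that functional on another basis set, in electronic energy in the gas phase, the change from B3LYP-D3(BJ)/def2-SVP to ωB97X-D/6-311+G(d,p)//B3LYP-D3(BJ)/def2-SVP raises the barrier, counted from the separated molecules, by 6.0 kcal/mol.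

Continuum solvent models come last. Going from the gas phase to a conductor-like polarizable continuum model of toluene at B3LYP-D3(BJ)/def2-SVP, in electronic energy, raises the barrier, counted from the separated molecules, by 1.1 kcal/mol. Next, going from the gas phase to the SMD (solvation model based on density) continuum model of toluene at B3LYP-D3(BJ)/def2-SVP, in electronic energy, raises the barrier, counted from the separated molecules, by 1.4 kcal/mol. Then, going from the gas phase to a conductor-like polarizable continuum model of acetonitrile at B3LYP-D3(BJ)/def2-SVP, in electronic energy, raises the barrier, counted from the separated molecules, by 1.9 kcal/mol. Finally, going from the gas phase to the SMD (solvation model based on density) continuum model of acetonitrile at B3LYP-D3(BJ)/def2-SVP, in electronic energy, raises the barrier, counted from the separated molecules, by 2.1 kcal/mol.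

That leaves where the step leads. The path has a reaction energy of -24.5 kcal/mol between the minima at the two ends of the path, in electronic energy at B3LYP-D3(BJ)/def2-SVP in the gas phase. It also has a reaction energy of -27.2 kcal/mol between the minima at the two ends of the path, in electronic energy at ωB97M-V/def2-TZVP//B3LYP-D3(BJ)/def2-SVP in the gas phase. The step has a reaction energy of -32.7 kcal/mol between the separate, relaxed molecules of the two sides, in electronic energy at ωB97M-V/def2-TZVP//B3LYP-D3(BJ)/def2-SVP in the gas phase. The blind forecast of -20.0 kcal/mol for the reaction energy in electronic energy between the separate, relaxed molecules of the two sides at ωB97M-V/def2-TZVP//B3LYP-D3(BJ)/def2-SVP in the gas phase came out 12.7 kcal/mol too high.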